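A: Begin with the ring. In `O[NH:2][CH2:5][O:3][CH3:8]` the reacting atoms N2, C5, O3 and C8 close a ring of four atoms at the transition state. N2 is bonded to C5, C5 to O3, O3 to the methyl carbon C8. The missing edge is the one between C8 and N2.

B: And the products?

A: `[O:3]=[CH2:5]` and `O[NH:2][CH3:8]`. The methyl group leaves oxygen and ends on nitrogen. C8-N2 forms. C8-O3 breaks. C5-N2 breaks. C5-O3 rises to a double bond, and formaldehyde is set free beside the methylated hydroxylamine.

B: Then three things are open. Where on the path does the transition state lie? Do the methyl transfer and the loss of formaldehyde come together or one after the other? And how high is the barrier?

A: I propose that we walk the path from the reactant end and read the three edges of the ring at each stop. Two conventions before that. On the bonds, charges are IAO charges and bond orders are Wiberg bond orders in the IAO basis. On the energies, energies are given in electronic energy at B3LYP-D3(BJ)/def2-SVP in the gas phase, unless something else is named, and a barrier is counted from the minimum at the reactant end of the path.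

B: Take a stop near the start of the stretch. What I want to see there is where the methyl carbon stands between its oxygen and the nitrogen, and what the edge from nitrogen to the methylene carbon looks like.

A: In the calculation, at 2% of the stretch of the path in which the bonds change the electronic energy at B3LYP-D3(BJ)/def2-SVP in the gas phase is 36.6 kcal/mol above the minimum at the reactant end of the path, with C8-N2 at 2.35 Å (bond order 0.06), C8-O3 at 1.77 Å (0.85), C5-N2 at 1.44 Å (1.01).

B: Now the top. Where is it?

A: On this path the transition state comes at 30% of the stretch of the path in which the bonds change.

B: How is that position to be judged against the bond changes themselves?

A: Judged by how far the bond changes have come, the transition state is early.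

B: Then look beyond the top. The methyl carbon is the atom to watch again, and next to it the methylene carbon, which still has to let go of nitrogen if formaldehyde is to leave.

A: Further on, at 49% of the stretch of the path in which the bonds change the electronic energy at B3LYP-D3(BJ)/def2-SVP in the gas phase is 51.4 kcal/mol above the minimum at the reactant end of the path, with C8-N2 at 1.84 Å (bond order 0.81), C8-O3 at 2.38 Å (0.07), C5-N2 at 1.55 Å (0.77).

B: That leads to my second question. Of the bond that carries the methyl group to nitrogen and the bond that holds the methylene carbon on nitrogen, which changes when?

A: The computed sequence is this: along the path C5-N2 lags behind C8-N2.

B: And the bond from the methyl carbon to oxygen, set against the same bond at the methylene carbon?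

A: Here along the path C8-O3 changes before C5-N2.

B: Is there a pause between these events, a second stage?

A: Along the path the bonds change in one stage.

B: Good. The height remains. What does the climb to the four-membered ring cost?

A: The optimised saddle point stands for a 70.0 kcal/mol barrier in electronic energy above the minimum at the reactant end of the path at B3LYP-D3(BJ)/def2-SVP in the gas phase.

B: And with the second functional on the same geometries?

A: The single-point energies yield a 73.8 kcal/mol barrier in electronic energy above the minimum at the reactant end of the path at ωB97M-V/def2-TZVP//B3LYP-D3(BJ)/def2-SVP in the gas phase.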